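`COC(=O)[C:8]1=[C:3](C(OC)OC)[CH2:4][S:9](=O)(=O)[CH2:5]1`

Two groups catch my eye on the ring double bond: C8 carries a methyl ester, and C3 carries a dimethoxymethyl group, a single carbon holding two methoxy groups. Next to them stand two methylene carbons, C4 beside C3 and C5 beside C8, and both of these are tied to S9, the sulfur of a sulfone with its two oxygens. The reaction as drawn is `COC(=O)[C:8]1=[C:3](C(OC)OC)[CH2:4][S:9](=O)(=O)[CH2:5]1>>COC(=O)[C:8]([C:3](C(OC)OC)=[CH2:4])=[CH2:5].O=[S:9]=O`. The ring of the reactant, `COC(=O)[C:8]1=[C:3](C(OC)OC)[CH2:4][S:9](=O)(=O)[CH2:5]1`, has five atoms: C8, C3, C4, S9 and C5.

Reading across the arrow, the sulfur leaves with both of its oxygens as sulfur dioxide, `O=[S:9]=O`, and nothing else is lost. C4-S9 breaks and C5-S9 breaks, so the ring opens on both sides of the sulfur. What remains is an open chain of four carbons, `[CH2:5]=[C:8]([C:3](=[CH2:4])C(OC)OC)C(=O)OC`, running C5, C8, C3, C4. C4-C3 rises to a double bond, C8-C5 rises to a double bond, and C3-C8 drops to a single bond. The ring alkene is gone, and a diene with two methylene ends takes its place. Each of C4 and C5 keeps its two hydrogens and swaps its bond to sulfur for a second bond to carbon. The ester stays on C8 and the dimethoxymethyl group stays on C3, so both groups end up on the inner carbons of the diene. No bond inside either group changes in this step.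

How high is the climb to lose sulfur dioxide from this ring? Energies are electronic, at B3LYP-D3(BJ)/def2-SVP; the barrier is counted from the minimum at the reactant end of the path; each number in a solvent rests on single points at the gas-phase geometries and is set against the gas phase; 0.5 kcal/mol or less counts as about the same. The calculation finds a barrier of 19.4 kcal/mol in the gas phase. Acetonitrile raises the barrier by 1.6 kcal/mol in the conductor-like model and raises it by 1.7 kcal/mol in SMD. Toluene raises the barrier by 1.0 kcal/mol in the conductor-like model and raises it by 1.0 kcal/mol in SMD. In the conductor-like model the barrier comes out 0.6 kcal/mol higher in acetonitrile than in toluene. By charge is meant the IAO charge. The labelled atoms are C3, C4, C5, C8 and S9, the ring atoms as drawn, and at them C4-S9 breaks, C5-S9 breaks, C4-C3 rises to a double bond, C8-C5 rises to a double bond and C3-C8 drops to a single bond. At the transition state the labelled atoms bear 0.65 e less charge, signs aside, than at the reactant end of the path. Of every 100 steps computed alike whose labelled atoms bear over 0.10 e less charge, signs aside, at the transition state, acetonitrile in the conductor-like model lowers the barrier in 31, leaves it about the same in 36 and raises it in 33: this step is one of the 33 with the higher barrier; in SMD acetonitrile raises this step's barrier. With the geometries unchanged, a better level, ωB97M-V/def2-TZVP, gives this step a gas-phase barrier of 33.3 kcal/mol.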